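In `[CH2:1]=[O+:3][O-:2].O=[N+]([O-])/[CH:9]=[CH:6]/C1CC1>>O=[N+]([O-])[C@@H:9]1[O:2][O:3][CH2:1][C@H:6]1C1CC1`, the alkene carbon C9 carries a nitro group and the alkene carbon C6 carries a cyclopropyl group, and each of these two carbons also bears one hydrogen. The two groups stand trans across the C6-C9 double bond as drawn. C1, the carbon of the carbonyl oxide, carries two hydrogens and no other group, so it is a methylene end. O3, the central atom of that three-atom unit, is drawn with a positive formal charge and a double bond to C1. O2, the terminal atom, is drawn with a negative formal charge and a single bond to O3, and it bears nothing else. The nitrogen of the nitro group is bonded directly to C9. The cyclopropyl group is a three-membered carbon ring, attached through one of its carbons, and it appears unchanged in the product as drawn.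

As drawn, from left to right, this step is a 1,3-dipolar cycloaddition of a carbonyl oxide to an alkene.

Two bonds form. C1-C6 joins the methylene end of the carbonyl oxide `[CH2:1]=[O+:3][O-:2]` to the carbon bearing the cyclopropyl group, and O2-C9 joins the terminal oxygen to the carbon bearing the nitro group. C1-O3 drops to a single bond, and C6-C9 drops to a single bond. The bond between the two oxygen atoms stays in place, and the formal charges on O2 and O3 are absent from the product, while the nitro group keeps its own. The product `O=[N+]([O-])[C@@H:9]1[O:2][O:3][CH2:1][C@H:6]1C1CC1` contains a five-membered ring of three carbons and two adjacent oxygens. The carbonyl oxide supplies three of these ring atoms, the alkene two. Its ring runs from C9 through O2, O3, C1 and C6 back to C9. The nitro group remains on C9 and the cyclopropyl group on C6, and C1 is the methylene group of the ring, bonded to O3. Both C6 and C9 are drawn with a defined configuration in the product. The transition state of this step has the exo shape.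

At B3LYP-D3(BJ)/def2-SVP in the gas phase: electronic energies, counted from the complex of the two partners; a bond's progress is the share made of its change in Wiberg bond order between the path's two ends. The barrier comes to 2.2 kcal/mol, the reaction energy to -55.4 kcal/mol. The saddle point in numbers: C1-C6 2.32 Å (bond order 0.26) and O2-C9 2.29 Å (bond order 0.21). There the two forming bonds have come 20% of their way on the mean; in its class, 66 steps computed alike, the median is 21% and eight of ten lie between 17% and 27%: this step lies inside that span. Up to a reaction energy of -52.5 kcal/mol, their median, these steps make up the more downhill half, with saddle points at a median of 20%; the other half at 25%: in this class the bonds have come less far at the saddle points of the more downhill steps; this step is of the more downhill half. Three classes, computed alike and ordered by their median reaction energies, each with that median and, behind it, the median of how far the bonds have come at its saddle points: this step's own class, 66 steps: -52.5 kcal/mol, 21%; 75 steps of the kind a transfer of two hydrogens from formic acid to an imine, drawn as one step: -19.4 kcal/mol, 50%; 385 steps of the kind an azide-tetrazole ring closure: +0.9 kcal/mol, 36%. Eight of ten or more of the steps of this step's class keep within 6 points of its median; allow for as much on a next step of the class; less far the more downhill that next step is. At the more reliable ωB97M-V/def2-TZVP the median reaction energy for the azide-tetrazole ring closure would be about -5 kcal/mol in place of +0.9 kcal/mol, so over half of the steps counted for it are downhill, not uphill.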